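On seeing `[H]/[N:2]=[C:8](/N)[CH2:7][N:3](N)[NH2:6]`, the forecaster pictured a fragmentation through a cyclic arrangement of the reacting atoms. For my own reference, here is what the drawing alone says. N2 is the imine nitrogen on C8, and C8 also carries an amino group. C7 is the methylene carbon that joins C8 to N3. N3 bears two amino groups, and one of them is N6 with the hydrogen H6. In going to `N[C:8]([NH2:2])=[CH2:7]` and `[H]/[N:6]=[N:3]\N`, N2-H6 forms. N6-H6 breaks. C7-N3 breaks. C7-C8 rises to a double bond, N3-N6 rises to a double bond, and C8-N2 drops to a single bond. The reacting atoms close a ring of six atoms at the transition state.

Now the reasoning toward the guesses. The forecaster reasoned that a hydrogen passing between two nitrogens should be a soft motion, so the barrier should come out below that of an all-carbon analogue. It reasoned further that the barrier would still have to pay for a carbon-nitrogen single bond that should be largely broken at the top. The forecaster argued that the diamino alkene fragment should be the less stable tautomer, which it thought would add to the cost. For the geometry, the forecaster expected C7-N3 to be strongly stretched at the saddle point. It expected H6 to sit close to midway between N6 and N2. The forecaster judged that the transition state would be central.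

On to the computed structure, lengths to start with. For the bond to hydrogen that is being made, the optimised saddle point has N2-H6 measuring 1.10 Å at the transition state, and the same bond ends as N2-H6 measuring 1.02 Å at the product end of the path. The blind forecast of 1.30 Å for N2-H6 at the transition state was 0.20 Å too long. The partner contact on the other side of H6 starts as N6-H6 measuring 1.03 Å at the reactant end of the path. At the saddle point, N6-H6 at the transition state, 1.72 Å, is longer than N2-H6, 1.10 Å. That puts H6 further toward N2 than the near-midway position the forecaster expected.

Next the carbon-nitrogen bond. It starts as C7-N3 measuring 1.47 Å at the reactant end of the path, and the saddle point shows C7-N3 measuring 1.74 Å at the transition state. On that distance, the forecast of 2.05 Å for C7-N3 was 0.31 Å too long.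

How far has each bond come? A note on terms: by bond order is meant the Wiberg bond order in the IAO basis, by charge the IAO charge, at B3LYP-D3(BJ)/def2-SVP. For the hydrogen transfer, N2-H6 has covered 81% of the way to its product bond order at the transition state, and N6-H6 has covered 80% of the way to its product bond order. For the cleavage, C7-N3 has covered 36% of the way to its product bond order. The skeleton bonds carry a bond order of 1.39 for N3-N6, a bond order of 1.26 for C7-C8 and a bond order of 1.19 for C8-N2. Over the whole set, on average the three forming and breaking bonds stand at 66% of their change in bond order. As for the course of the path, along the path the bonds change in one stage, and along the path C7-N3 lags behind N2-H6. Where the saddle point lies on that path: the blind forecast that the transition state would be central does not hold: the transition state is late.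

A quick look at H6 itself while it moves. The calculation has H6 with a charge of 0.21 e at the reactant end of the path and H6 with a charge of 0.20 e at the transition state.

Finally the energies. Convention for these notes: what follows is electronic energy at M06-2X/def2-TZVP on geometries from B3LYP-D3(BJ)/def2-SVP in the gas phase wherever nothing else is named, with each barrier counted from the minimum at the reactant end of the path. The two ends of the path are separated by an 8.1 kcal/mol reaction energy in electronic energy between the minima at the two ends of the path at M06-2X/def2-TZVP//B3LYP-D3(BJ)/def2-SVP in the gas phase. For the climb I keep all three levels side by side: with the saddle point and the minima on both sides kept as optimised at B3LYP-D3(BJ)/def2-SVP, the barrier in electronic energy above the minimum at the reactant end of the path in the gas phase comes to 42.3 kcal/mol at B3LYP-D3(BJ)/def2-SVP, 51.8 kcal/mol at ωB97M-V/def2-TZVP and 51.1 kcal/mol at M06-2X/def2-TZVP. The blind forecast of 33.0 kcal/mol for the barrier in electronic energy above the minimum at the reactant end of the path at M06-2X/def2-TZVP//B3LYP-D3(BJ)/def2-SVP in the gas phase was 18.1 kcal/mol too low.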